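Let us put the step on the board: `C[C@@H:7]([C:5]#N)[C@@H:3](N)[C:1](=O)O>>C/[CH:7]=[CH:3]/N.N#[C:5][C:1](=O)O`. The forecaster thought of a fragmentation coupled to a migration from carbon to carbon. Let us read the drawing slowly. C3 carries the amino group and the carboxyl carbon C1, C7 carries the methyl group and the cyano carbon C5, and C3 and C7 are neighbours. On the right of the arrow C1-C5 is a new bond, C3-C1 breaks, C7-C5 breaks, and C3-C7 rises to a double bond. The reacting atoms C3, C7, C5 and C1 form a ring of four atoms at the transition state.

The forecaster judged that such a four-centre swap has no good orbital pathway. The forecaster pictured the carboxyl carbon passing through a position bridging C3 and C5 with long, partial bonds to both. The cyano carbon would have to be pried away from C7 with scant help from the forming bond. The amino group might donate somewhat toward C3, the carbonyl might accept electron density, and the cyano carbon might welcome the incoming carbon. The forecaster concluded that none of this would make the process easy, and it judged that the barrier should exceed those of concerted pericyclic steps. The forecaster expected C1-C5 and C3-C1 to be long and of like partial character, with the breaking bond slightly the longer. The forecaster reasoned that bond breaking and bond making would be balanced and the new double bond only partly developed, so the saddle point should sit midway along the path.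

Now we turn to the calculation, and we ask how high the climb is. What follows is electronic energy at ωB97M-V/def2-TZVP on geometries from B3LYP-D3(BJ)/def2-SVP in the gas phase wherever nothing else is named, with each barrier counted from the minimum at the reactant end of the path. On the geometries optimised at B3LYP-D3(BJ)/def2-SVP, the saddle point's and those of the minima on both sides, the barrier in electronic energy above the minimum at the reactant end of the path in the gas phase comes to 94.7 kcal/mol at B3LYP-D3(BJ)/def2-SVP, 98.1 kcal/mol at M06-2X/def2-TZVP and 97.2 kcal/mol at ωB97M-V/def2-TZVP. The blind forecast of 68.0 kcal/mol for the barrier in electronic energy above the minimum at the reactant end of the path at ωB97M-V/def2-TZVP//B3LYP-D3(BJ)/def2-SVP in the gas phase lies 29.2 kcal/mol under the calculated value. For the step as a whole we have a reaction energy of 28.9 kcal/mol in electronic energy between the minima at the two ends of the path at ωB97M-V/def2-TZVP//B3LYP-D3(BJ)/def2-SVP in the gas phase.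

Let us look at the structure at the top of that climb. It has a single imaginary frequency of 568i cm-1. For the new bond the optimised geometry has C1-C5 measuring 2.05 Å at the transition state. The forecast of 2.05 Å for C1-C5 is exactly the calculated value and counts as a hit. Next comes the bond that the carboxyl carbon leaves, where the path opens with C3-C1 measuring 1.54 Å at the reactant end of the path and arrives at C3-C1 measuring 1.70 Å at the transition state. The forecast of 2.10 Å for C3-C1 is 0.40 Å longer than the calculated value. The other breaking bond runs from C7-C5 measuring 1.47 Å at the reactant end of the path to C7-C5 measuring 2.51 Å at the transition state.

How far have the bonds come? By bond order is meant the Wiberg bond order in the IAO basis, by charge the IAO charge, at B3LYP-D3(BJ)/def2-SVP. The calculation assigns C1-C5 with a bond order of 0.41 at the transition state, C3-C1 with a bond order of 0.66 and C7-C5 with a bond order of 0.09. The pair of carbons that ends up doubly bonded shows C3-C7 with a bond order of 1.20. What do the charges do at the two ends of the other breaking bond? We find C7 with a charge of -0.12 e at the reactant end of the path and C7 with a charge of 0.16 e at the transition state. Its partner goes from C5 with a charge of 0.11 e at the reactant end of the path to C5 with a charge of -0.19 e at the transition state. Let us now put each bond on its own scale. C1-C5 has covered 42% of the way to its product bond order, and C3-C1 has covered 28% of the way to its product bond order. C7-C5 has covered 92% of the way to its product bond order. On average the three forming and breaking bonds stand at 54% of their change in bond order. The blind forecast that the transition state would be central holds: the saddle point is central.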